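`C/[N:4]=[C:6](\c1ccc(F)cc1)[N:5]=[N+:3]=[N-:1]`

N4 carries a methyl group and a double bond to C6. C6 sits between N4 and N5 and also carries a para-fluorophenyl ring. N5 is the near end of the azide chain, which runs through N3, with its positive formal charge, to the terminal N1, with its negative formal charge. The reaction as drawn is `C/[N:4]=[C:6](\c1ccc(F)cc1)[N:5]=[N+:3]=[N-:1]>>C[n:4]1[c:6](-c2ccc(F)cc2)[n:5][n:3][n:1]1`.

The step drawn here, read from left to right, is an azide-tetrazole ring closure.

The new N4-N1 bond forms between the methyl-bearing nitrogen and the end of the chain. The product has a five-membered ring of one carbon and four nitrogens, with the methyl group and the para-fluorophenyl ring on neighbouring ring atoms.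

From these structures, one would expect the azide chain to curl back toward N4 with no extra isomerization penalty. The forecaster reasoned that the methyl group on N4 would make that nitrogen more nucleophilic and would help the closure. The aryl group on C6 was thought to lower the starting energy slightly, a mild brake on the step. The para fluorine should be roughly a wash. The forecaster expected the bending of the linear azide to demand considerable geometric reorganization, and it expected some of the azide's conjugation to be lost. For the overall energy, the forecaster argued that the new aromatic ring would bring a large stabilization. It expected a clearly downhill step, but it thought the weak nitrogen-nitrogen bonds of the product would keep the gain in check.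

Now the climb needs a height. The level is ωB97M-V/def2-TZVP//B3LYP-D3(BJ)/def2-SVP in the gas phase and the energies are given in electronic energy, unless something else is named; a barrier is counted from the reactant at its lowest located minimum. For this closure, the calculation gives a 13.8 kcal/mol barrier in electronic energy above the reactant at its lowest located minimum at ωB97M-V/def2-TZVP//B3LYP-D3(BJ)/def2-SVP in the gas phase. The blind forecast of 22.0 kcal/mol for the barrier in electronic energy above the reactant at its lowest located minimum at ωB97M-V/def2-TZVP//B3LYP-D3(BJ)/def2-SVP in the gas phase came out 8.2 kcal/mol too high.

A synthetic chemist will next ask what the choice of method does to that figure. Keeping the structures of the saddle point and of the minima on both sides as B3LYP-D3(BJ)/def2-SVP gave them, the barrier in electronic energy above the reactant at its lowest located minimum in the gas phase is 13.0 kcal/mol at B3LYP-D3(BJ)/def2-SVP, 12.1 kcal/mol at B3LYP/6-31G(d), 14.6 kcal/mol at M06-2X/6-31G(d), 15.1 kcal/mol at ωB97X-D/def2-TZVP and 13.8 kcal/mol at ωB97M-V/def2-TZVP. Taking the swaps one at a time, going from B3LYP-D3(BJ)/def2-SVP to B3LYP/6-31G(d)//B3LYP-D3(BJ)/def2-SVP, in electronic energy in the gas phase, moves the barrier, counted from the reactant at its lowest located minimum, by 0.9 kcal/mol, which counts as about the same. The next swap reads like this in energy terms: going from B3LYP-D3(BJ)/def2-SVP to M06-2X/6-31G(d)//B3LYP-D3(BJ)/def2-SVP, in electronic energy in the gas phase, raises the barrier, counted from the reactant at its lowest located minimum, by 1.6 kcal/mol. The third swap is the one to the other range-separated functional: going from B3LYP-D3(BJ)/def2-SVP to ωB97X-D/def2-TZVP//B3LYP-D3(BJ)/def2-SVP, in electronic energy in the gas phase, raises the barrier, counted from the reactant at its lowest located minimum, by 2.1 kcal/mol.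

The last thing to vary is the medium around the molecule. Going from the gas phase to a conductor-like polarizable continuum model of toluene at B3LYP-D3(BJ)/def2-SVP, in electronic energy, moves the barrier, counted from the reactant at its lowest located minimum, by 0.3 kcal/mol, which counts as about the same. With the second model of that solvent, going from the gas phase to the SMD (solvation model based on density) continuum model of toluene at B3LYP-D3(BJ)/def2-SVP, in electronic energy, moves the barrier, counted from the reactant at its lowest located minimum, by 0.9 kcal/mol, which counts as about the same. The other solvent comes next: going from the gas phase to a conductor-like polarizable continuum model of acetonitrile at B3LYP-D3(BJ)/def2-SVP, in electronic energy, moves the barrier, counted from the reactant at its lowest located minimum, by 0.6 kcal/mol, which counts as about the same. Its second model completes the set: going from the gas phase to the SMD (solvation model based on density) continuum model of acetonitrile at B3LYP-D3(BJ)/def2-SVP, in electronic energy, lowers the barrier, counted from the reactant at its lowest located minimum, by 1.2 kcal/mol.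

The path ends at the closed ring. The step has a reaction energy in electronic energy between the minima at the two ends of the path at ωB97M-V/def2-TZVP//B3LYP-D3(BJ)/def2-SVP in the gas phase that comes to -23.3 kcal/mol. The geometry's own method gives a reaction energy in electronic energy between the minima at the two ends of the path at B3LYP-D3(BJ)/def2-SVP in the gas phase that comes to -17.9 kcal/mol. The calculation also reports a reaction energy in electronic energy between the separate, relaxed molecules of the two sides at ωB97M-V/def2-TZVP//B3LYP-D3(BJ)/def2-SVP in the gas phase that comes to -23.3 kcal/mol. The blind forecast of -12.0 kcal/mol for the reaction energy in electronic energy between the separate, relaxed molecules of the two sides at ωB97M-V/def2-TZVP//B3LYP-D3(BJ)/def2-SVP in the gas phase came out 11.3 kcal/mol too high.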